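The sulfide `C1CC[S:1]CC1` carries its sulfur, S1, inside a saturated ring, with a methylene group on either side, and the partner `N#C[CH2:6][Br:5]` has a cyano group and the bromine Br5 on its methylene carbon C6. The sulfide ring holds six atoms. Written out, the step is `C1CC[S:1]CC1.N#C[CH2:6][Br:5]>>N#C[CH2:6][S+:1]1CCCCC1.[Br-:5]`. In it S1-C6 forms and C6-Br5 breaks. Neither partner bears a formal charge, whereas the right-hand side holds a cation with its charge at S1 and a free bromide anion. The step drawn here, read from left to right, is a bimolecular alkylation of a sulfide by an alkyl halide to a sulfonium salt.

The forecaster reasoned that C6 would be open to attack as a primary carbon. The forecaster thought the cyano group next to it would make the halide unusually reactive. It expected bromide to be a good leaving group and the soft sulfur to suit the soft carbon. It reasoned that the medium would stabilise the new charges. It argued that these features would place the barrier below that of a simple alkyl bromide with a sulfide. The forecaster reasoned that C6-Br5 would have to stretch substantially for the carbon to invert. It expected that change to come before the change in S1-C6. The forecaster reasoned that a good sulfur nucleophile and ions stabilised by the medium would put the transition state midway. The path was expected to run in a single stage through one saddle point, with no hidden intermediate.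

Turning to the calculation, energies are given in electronic energy at B3LYP-D3(BJ)/ma-def2-SVP (with p functions on hydrogen) in a conductor-like polarizable continuum model of acetonitrile, unless something else is named, and a barrier is counted from the complex of the two partners; the geometries were optimised in that medium too. The bond orders are of Wiberg's kind, in the IAO basis and the charges are IAO charges.

Where does the transition state lie? The transition state comes at 47% of the stretch of the path in which the bonds change. For S1-C6 and C6-Br5, at 47% of the stretch of the path in which the bonds change the electronic energy at B3LYP-D3(BJ)/ma-def2-SVP (with p functions on hydrogen) in a conductor-like polarizable continuum model of acetonitrile is 12.9 kcal/mol above the complex of the two partners, with S1-C6 at 2.49 Å (bond order 0.39), C6-Br5 at 2.52 Å (0.43). How high does the path climb there? The calculation assigns this saddle point a 21.5 kcal/mol barrier in electronic energy above the complex of the two partners at ωB97M-V/def2-TZVP//B3LYP-D3(BJ)/ma-def2-SVP (with p functions on hydrogen) in a conductor-like polarizable continuum model of acetonitrile. The path's own profile has a 12.9 kcal/mol barrier in electronic energy above the complex of the two partners at B3LYP-D3(BJ)/ma-def2-SVP (with p functions on hydrogen) in a conductor-like polarizable continuum model of acetonitrile. The blind forecast of 14.0 kcal/mol for the barrier in electronic energy above the complex of the two partners at B3LYP-D3(BJ)/ma-def2-SVP (with p functions on hydrogen) in a conductor-like polarizable continuum model of acetonitrile was 1.1 kcal/mol too high, which counts as a hit. On its place along the path, the blind forecast that the transition state would be central holds: judged by how far the bond changes have come at the transition state, 48% on average (under 40% early, over 60% late), the transition state is central; the per cent of the stretch says where it lies on the way, which is another measure.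

Do S1-C6 and C6-Br5 change together or one after the other? C6-Br5 reaches half of its change at 43% of the stretch of the path in which the bonds change, and S1-C6 reaches half of its change at 55% of that stretch. The blind forecast that C6-Br5 would change before S1-C6 along the path has the numbers leaning in its favour: they put C6-Br5 ahead, though not by enough on every measure for a firm call. The shape of the path: the forecast that the path would run in one stage holds: along the path the bonds change in one stage.

Then, for S1-C6 and C6-Br5 once more, at 96% of the stretch of the path in which the bonds change the electronic energy at B3LYP-D3(BJ)/ma-def2-SVP (with p functions on hydrogen) in a conductor-like polarizable continuum model of acetonitrile is 0.1 kcal/mol below the complex of the two partners, with S1-C6 at 1.97 Å (bond order 0.86), C6-Br5 at 2.99 Å (0.05). The point at 96% of that stretch is not the path's end: its energy stands 9.2 kcal/mol above the minimum at the product end of the path. The step comes with a -9.3 kcal/mol reaction energy in electronic energy between the minima at the two ends of the path at B3LYP-D3(BJ)/ma-def2-SVP (with p functions on hydrogen) in a conductor-like polarizable continuum model of acetonitrile.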